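Student: This azide and this alkyne can join in two orientations. How do the two paths differ, and how high is each barrier?

Tutor: Start with what the two paths share. Both begin from the same pair of molecules, the azide `C[N:8]=[N+:6]=[N-:5]` and the alkyne `C[C:2]#[C:9]c1cccc(F)c1`. In the azide, N8 carries the methyl group, N6 stands between N8 and N5, and N5 is the terminal nitrogen. In the alkyne, C2 carries a methyl group and C9 carries the fluorophenyl ring. Both paths join the two molecules by two new bonds, and each closes a five-membered ring of N8, N6, N5, C2 and C9.

The paths part over one matter: which carbon goes to which nitrogen. Path 2 is drawn as `C[N:8]=[N+:6]=[N-:5].C[C:2]#[C:9]c1cccc(F)c1>>C[n:8]1[n:6][n:5][c:2](C)[c:9]1-c1cccc(F)c1`. Here N8-C9 forms and N5-C2 forms, giving `Cc1nnn(C)c1-c1cccc(F)c1`, where the methyl-bearing nitrogen is bonded to the carbon with the fluorophenyl ring. Path 1 is drawn as `C[N:8]=[N+:6]=[N-:5].C[C:2]#[C:9]c1cccc(F)c1>>C[n:8]1[n:6][n:5][c:9](-c2cccc(F)c2)[c:2]1C`. Here N8-C2 forms and N5-C9 forms, giving `Cc1c(-c2cccc(F)c2)nnn1C`, where the two methyl groups stand on neighbouring ring atoms.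

That leaves three open questions. How long are the new bonds at each transition state? How high is each barrier? And how evenly do the two new bonds of a path progress?

Take path 2 and go to its saddle point, where the reacting atoms form a ring of five atoms. In the optimised structure, N8-C9 at the transition state of path 2, 2.23 Å, is longer than N5-C2, 2.14 Å. Now the other pairing of atoms, again with a ring of five reacting atoms. For this pairing, N8-C2 at the transition state of path 1, 2.21 Å, and N5-C9, 2.21 Å, are about the same.

How far along the path do these structures stand? For the language of progress, note that the bond orders are of Wiberg's kind, in the IAO basis, at B3LYP-D3(BJ)/def2-SVP. On that footing, the calculation finds that the transition state is early in both paths.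

Now for the heights. Note first that what follows is electronic energy at ωB97M-V/def2-TZVP on geometries from B3LYP-D3(BJ)/def2-SVP in the gas phase, with each barrier counted from the separated molecules, wherever nothing else is named. Setting the two paths side by side, the computed result is this: from path 2 to path 1 the barrier in electronic energy above the separated molecules at ωB97M-V/def2-TZVP//B3LYP-D3(BJ)/def2-SVP in the gas phase goes up by 1.5 kcal/mol, from 20.2 kcal/mol to 21.7 kcal/mol. On these barriers, path 2 is favoured over path 1, of the paths computed.

Where do the two transition states differ? Go from the lengths to the progress of each new bond. For the pairing drawn in path 2, At the transition state of path 2, N5-C2 and N8-C9 are about equally far along. Turning to the other pairing, N5-C9 and N8-C2 are about equally far along at the transition state of path 1. Set side by side, the two paths are about the same in the mean share of their change in bond order that the two forming bonds have made and the synchronicity, all at the transition state.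

What differs, then, is the pairing of atoms and the ring it leaves behind. The fluorophenyl ring stands on the carbon bonded to N8 in one product and on the carbon bonded to N5 in the other. How do the two products compare? The reaction energy in electronic energy between the separate, relaxed molecules of the two sides at ωB97M-V/def2-TZVP//B3LYP-D3(BJ)/def2-SVP in the gas phase on path 2, -73.2 kcal/mol, is higher than that on path 1, -74.5 kcal/mol.

Set one other pair of barriers beside the pair you have already seen: the barrier in electronic energy above the separated molecules at B3LYP-D3(BJ)/def2-SVP in the gas phase on path 1, 16.3 kcal/mol, is higher than that on path 2, 14.8 kcal/mol.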